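Start with what the drawing allows, and trust nothing beyond it. The reaction as drawn is `O=C(C(F)(F)F)[C:1](COC/[CH:6]=[CH:7]/[CH:4]=[CH2:5])=[CH2:9]>>O=C(C(F)(F)F)[C@@:1]12COC[C@@H:6]1[CH:7]=[CH:4][CH2:5][CH2:9]2`. C1 is the inner carbon of a terminal alkene: it is joined by a double bond to the methylene C9, and it also carries a carbonyl group, which in turn bears a trifluoromethyl group. C6 is one end of a conjugated diene, the chain C6, C7, C4, C5, and it carries one hydrogen. C7 and C4 each carry one hydrogen too, and C5 is a methylene end, like C9. Between C1 and C6 runs a tether of three atoms: a methylene, the ether oxygen and a second methylene.

Now compare the two sides of the arrow. C5-C9 and C6-C1 are the two bonds that form. C4-C7 rises to a double bond, while C5-C4, C7-C6 and C9-C1 each drop to a single bond. The product as drawn has a six-membered carbon ring fused to a five-membered ring that holds the oxygen. As drawn, from left to right, this step is an intramolecular Diels-Alder reaction.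

The drawing gives heights and sequence to nobody, so the calculation has to speak, and its terms need stating. By bond order is meant the Wiberg bond order in the IAO basis. Barriers are counted from the minimum at the reactant end of the path; unless something else is named they are given in electronic energy, in the gas phase, at B3LYP-D3(BJ)/def2-SVP.

How far apart do C5 and C9, and C6 and C1, really stand? 3% into the stretch of the path in which the bonds change, the electronic energy at B3LYP-D3(BJ)/def2-SVP in the gas phase stands at 5.8 kcal/mol above the minimum at the reactant end of the path; C5-C9 is 2.66 Å long (bond order 0.08), C6-C1 is 2.73 Å long (0.04).

How high is the barrier that these atoms have to pass? The calculation gives a barrier of 12.1 kcal/mol in electronic energy above the minimum at the reactant end of the path at B3LYP-D3(BJ)/def2-SVP in the gas phase. Beside it stands a barrier of 17.6 kcal/mol in electronic energy above the minimum at the reactant end of the path at ωB97M-V/def2-TZVP//B3LYP-D3(BJ)/def2-SVP in the gas phase.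

Where does the transition state lie? The transition state lies at 39% of the stretch of the path in which the bonds change. Early or late, then? Judged by how far the bond changes have come, the transition state is early.

Do C5-C9 and C6-C1 change together, or one after the other? Along the path C5-C9 changes before C6-C1. At what point does each bond get to the middle of its change? C5-C9 reaches half of its change at 43% of the stretch of the path in which the bonds change, and C6-C1 reaches half of its change at 63% of that stretch. The path runs in one stage. Which of the two has come further at the transition state? C5-C9 is further along than C6-C1 at the transition state.

What do C5-C9 and C6-C1 show on the other side of the barrier? 96% into the stretch of the path in which the bonds change, the electronic energy at B3LYP-D3(BJ)/def2-SVP in the gas phase stands at 23.7 kcal/mol below the minimum at the reactant end of the path; C5-C9 is 1.55 Å long (bond order 0.98), C6-C1 is 1.77 Å long (0.84). The point at 96% of that stretch is not the path's end: its energy stands 13.5 kcal/mol above the minimum at the product end of the path. The step comes with a -37.2 kcal/mol reaction energy in electronic energy between the minima at the two ends of the path at B3LYP-D3(BJ)/def2-SVP in the gas phase.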